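`[CH:5]#[N+:2][CH2-:7].CC(C)C[CH:8]=[C:4](C)C`

C5-C4 and C7-C8 are the two bonds that have to be made in `[CH:5]#[N+:2][CH2-:7].CC(C)C[CH:8]=[C:4](C)C>>CC(C)C[C@@H:8]1[CH2:7][N:2]=[CH:5][C:4]1(C)C`. As drawn, from left to right, this step is a 1,3-dipolar cycloaddition of a nitrile ylide to an alkene. On the breaking side, C4-C8 drops to a single bond, and the triple bond from C5 to N2 becomes a double bond. The ylide is a chain of three heavy atoms with nothing on it but hydrogen. C5 carries one hydrogen, N2 bears the formal positive charge, and C7 is a methylene end with the formal negative charge. The two alkene carbons carry different groups: C4 bears two methyl groups, while C8 bears one hydrogen and an isobutyl group. The new ring has five members: C4, C5, N2, C7 and C8. Both formal charges are gone from it, N2 is now an imine nitrogen, and C7 is a ring methylene. C4 is a quaternary carbon between C5 and C8, and C8 is a stereocentre, drawn as one configuration, with its hydrogen and isobutyl group. Both barriers are electronic energies in the gas phase, counted from the separated molecules, on geometries from B3LYP-D3(BJ)/def2-SVP. From B3LYP/def2-SVP to B3LYP-D3(BJ)/def2-SVP this step's barrier goes from 17.3 kcal/mol to 9.6 kcal/mol: by -7.7 kcal/mol. Computed alike, 250 steps of its class show a median move of -7.2 kcal/mol; eight of ten are found in the span from -8.7 kcal/mol to -6.1 kcal/mol: this step lies inside that span. Take what B3LYP/def2-SVP gives for the barrier of a next step computed alike, add the class's median, and the result estimates the B3LYP-D3(BJ)/def2-SVP barrier within an allowance of 1.5 kcal/mol: among the steps counted the allowance covered eight of ten or more. With nothing added this step's barriers at B3LYP/def2-SVP and at B3LYP-D3(BJ)/def2-SVP lie 7.7 kcal/mol apart; adding the median gives 10.1 kcal/mol and leaves 0.5 kcal/mol: within the allowance. This step does not belong to the 250 steps counted.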